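Exam question: in the step `CC[C:1](C)=[N+:5]=[N-:6].O=C(C(F)(F)F)[CH:4]=[CH2:2]>>CC[C@@:1]1(C)[N:5]=[N:6][C@H:4](C(=O)C(F)(F)F)[CH2:2]1`, which bonds change, and how far does the barrier differ from one setting to another?

The ring of atoms in which the bonds change has five members at the saddle point: C1, N5, N6, C4 and C2. Three of these atoms lie in one chain of the diazo compound `CC[C:1](C)=[N+:5]=[N-:6]`. C1 carries a methyl and an ethyl group and is drawn with a double bond to N5. N5 bears a formal plus charge and is drawn with a double bond to N6, the terminal nitrogen, which bears a formal minus charge. The other two atoms are the alkene carbons of the ketone `[CH2:2]=[CH:4]C(=O)C(F)(F)F`. C2 is a methylene end with two hydrogens. C4 bears one hydrogen and the trifluoroacetyl group, which stands outside the ring and keeps its bonds as drawn.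

The product `CC[C@:1]1(C)[CH2:2][C@@H:4](C(=O)C(F)(F)F)[N:6]=[N:5]1` gives the connections. It joins C1 to C2 and N6 to C4, so two bonds form, and the chain of three atoms and the pair of two atoms close into a five-membered ring. C1-C2 forms at the carbon end of the chain, and N6-C4 forms at its nitrogen end. C1-N5 drops to a single bond. C2-C4 drops to a single bond. N5-N6 is drawn as a double bond on both sides of the arrow. Neither N5 nor N6 bears a formal charge in the product. C1 is now a ring carbon with four single bonds, to the methyl group, the ethyl group, N5 and C2. C2 is a ring methylene between C1 and C4, and C4 carries the trifluoroacetyl group as a ring substituent. C1 and C4 are drawn as stereocentres. Both new bonds belong to the same step, and at its saddle point the carbonyl of the trifluoroacetyl group is s-cis to the reacting C2-C4 double bond.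

Each number in a solvent rests on single points at the gas-phase geometries, in electronic energy at B3LYP-D3(BJ)/def2-SVP, and is set against the gas phase; the barrier is counted from the complex of the two partners; up to 0.5 kcal/mol counts as about the same. The calculation finds a barrier of 4.6 kcal/mol in the gas phase. Acetonitrile lowers the barrier by 1.9 kcal/mol in the conductor-like model and lowers it by 1.7 kcal/mol in SMD. Toluene lowers the barrier by 1.0 kcal/mol in the conductor-like model and lowers it by 0.7 kcal/mol in SMD. In the conductor-like model the barrier comes out 0.9 kcal/mol lower in acetonitrile than in toluene. The charges are IAO charges. The labelled atoms are C1, the carbon bearing the methyl and ethyl groups, N5 and N6, the two nitrogens, C2, the methylene end, and C4, the carbon bearing the trifluoroacetyl group; at them C1-C2 forms, N6-C4 forms, C1-N5 drops to a single bond and C2-C4 drops to a single bond. Signs aside, the labelled atoms bear about as much charge at the transition state as at the reactant end of the path. Of every 100 steps computed alike whose labelled atoms bear about as much charge, signs aside, at the transition state, acetonitrile in the conductor-like model lowers the barrier in 48, leaves it about the same in 35 and raises it in 17: this step is one of the 48 with the lower barrier; in SMD acetonitrile lowers this step's barrier.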